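The forecaster thought first of a migration: it pictured the imidoyl carbon shifting from carbon to oxygen while the tether closed a small ring. I want to retrace that reasoning, and I begin by reading the drawing myself.

The reactant is `[H]/N=C(\C)CCC(=O)O`. The product is `[H]/N=C(\C)OC1(O)CC1`. With labels the whole change is `[H]/N=[C:2](\C)[CH2:7]C[C:6](O)=[O:8]>>[H]/N=[C:2](\C)[O:8][C:6]1(O)C[CH2:7]1`. C2 bears the imine nitrogen and a methyl group. C7 is the methylene next to it. C6 is the acid carbon, and O8 is its carbonyl oxygen. C7-C2 breaks. C2-O8 forms. C7-C6 forms, and this closes a three-membered carbon ring. C6-O8 drops to a single bond. The reacting atoms C2, C7, C6 and O8 make a ring of four atoms at the saddle point.

Now the forecaster's case. The forecaster reasoned that the acid carbonyl would give up its double bond and its conjugation with the hydroxyl group. It reasoned that making the small ring would be costly. The forecaster argued that the imine group would do little for a carbon caught between two partners. It thought that no charge separation would ease the saddle point. From all this a very high barrier was expected. The forecaster judged the driving force to be poor, so it expected a saddle point that looks like the product. The ring-closing bond should then be far along, and the new carbon-oxygen bond was expected to be somewhat shorter than it.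

I turn to the geometry. At the saddle point the calculation gives lengths of 2.18 Å for C7-C6 and 1.50 Å for C2-O8 and 2.29 Å for C7-C2 at the transition state. For the bond orders I need a convention: charges are IAO charges and bond orders are Wiberg bond orders in the IAO basis, at B3LYP-D3(BJ)/def2-SVP on the data set's geometries. On the breaking bond: C7-C2 has made 69% of its change in bond order at the transition state. On the two forming bonds: C2-O8 has made 74% of its change in bond order, and C7-C6 has made 26% of its change in bond order. I compare these two directly: the bond order of C7-C6 at the transition state, 0.26, is smaller than that of C2-O8, 0.75. By bond order, the ring-closing bond is less far along than the forecaster expected. The carbonyl bond is the fourth one to check, and the calculation gives a C6-O8 bond order of 1.25 at the transition state. For the step as a whole, the three forming and breaking bonds have made 56% of their change in bond order on average.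

Next the charges on the four-atom ring. The calculation puts a charge of -0.51 e on C7 and a charge of 0.52 e on C6.

Now I need energies, and a convention comes with them: what follows is electronic energy at B3LYP-D3/TZVP in the gas phase wherever nothing else is named, with each barrier counted from the reactant as the data set optimised it on its own. The saddle point and the energies, at B3LYP-D3/TZVP, come from the RGD1 data set, which assigned the saddle point to this reaction with a trained classifier and reports no path followed from it at a DFT level; ours, on the data set's geometries, are the bond orders and charges, at B3LYP-D3(BJ)/def2-SVP. The calculation gives a barrier of 96.9 kcal/mol in electronic energy at B3LYP-D3/TZVP in the gas phase (above the reactant as the data set optimised it on its own). For the two sides set against each other it gives a reaction energy in electronic energy at B3LYP-D3/TZVP in the gas phase (between the molecules of the two sides, each as the data set optimised it on its own) that comes to 35.2 kcal/mol. For the back reaction it gives a reverse barrier in electronic energy at B3LYP-D3/TZVP in the gas phase (above the product as the data set optimised it on its own) that comes to 61.6 kcal/mol.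

I go through the verdicts item by item. On the height: the blind forecast of 72.0 kcal/mol for the barrier in electronic energy at B3LYP-D3/TZVP in the gas phase (above the reactant as the data set optimised it on its own) lies 24.9 kcal/mol under the calculated value. On the ring-closing bond: the blind forecast of 2.05 Å for C7-C6 at the transition state is 0.13 Å shorter than the calculated value and counts as a hit. On the carbon-oxygen bond: the forecast of 1.95 Å for C2-O8 is 0.45 Å longer than the calculated value. On the position of the saddle point: the blind forecast that the transition state would be late does not hold: the transition state is central.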